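`O=c1o[cH:4][cH:2][cH:5][cH:8]1.Brc1ccc([CH:7]=[CH2:1])cc1>>O=C1O[C@@H:4]2[CH:2]=[CH:5][C@H:8]1[C@@H:7](c1ccc(Br)cc1)[CH2:1]2`

`O=c1o[cH:4][cH:2][cH:5][cH:8]1.C1CC1[CH:7]=[CH2:1]>>O=C1O[C@@H:4]2[CH:2]=[CH:5][C@H:8]1[C@@H:7](C1CC1)[CH2:1]2`

Taken from left to right as drawn, the one reaction is a Diels-Alder reaction of a 2-pyrone with an alkene and so is the other.

In the 4-bromophenyl member and the cyclopropyl member alike, the left-hand side holds the same cyclic ester, whose ring runs from the oxygen through C4, C2, C5 and C8 to the carbonyl carbon. Beside it stands an alkene with a substituted end, C7, and a methylene end, C1. The right-hand side of each reaction is a single bridged bicyclic molecule. Two bonds are new there: C8-C7 forms between the ring carbon next to the carbonyl carbon and the substituted alkene end, and C4-C1 forms between the ring carbon next to the oxygen and the methylene end. Of the bonds drawn double on the left-hand side, C7-C1 drops to a single bond, C8-C5 drops to a single bond and C2-C4 drops to a single bond, while C5-C2 rises to a double bond. The carbocycle of the product holds six atoms, and the ester link spans it as a bridge.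

The one group that is changed stands on C7: a 4-bromophenyl group in the 4-bromophenyl member, a cyclopropyl group in the cyclopropyl member. On the left-hand side it sits on a carbon of the alkene double bond, on the right-hand side on the carbon that carries the new bond to C8; on both sides it is attached directly to an atom whose bonds change. In the 4-bromophenyl member the bromine lies further off, para to the ring carbon bonded to C7.

For both members the reaction energy is taken between the separate, relaxed molecules of the two sides, right-hand side less left-hand side; a difference of 1.0 kcal/mol or less is too close to call; above that, the lower reaction energy is the more negative or less positive one; structures are not part of the comparison: reactants and products are the gas-phase ones in both media; the reaction energies compared are electronic ones, from the single level B3LYP-D3(BJ)/def2-SVP.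

For the reaction energy in the gas phase the calculation returns -23.2 kcal/mol for the 4-bromophenyl member and -25.6 kcal/mol for the cyclopropyl member: the cyclopropyl member is lower in reaction energy by 2.4 kcal/mol.

In a conductor-like polarizable continuum model of acetonitrile, -22.5 kcal/mol is computed as the reaction energy of the 4-bromophenyl member, -24.7 kcal/mol as that of the cyclopropyl member; the difference comes to 2.2 kcal/mol, and the lower value belongs to the cyclopropyl member.

On paper, the cyclopropyl member's reaction forwards and the 4-bromophenyl member's backwards add up to an exchange, whose energy is the cyclopropyl member's reaction energy less the 4-bromophenyl member's.

Putting the conductor-like model of acetonitrile in place of the gas phase shifts the 4-bromophenyl member's reaction energy by +0.7 kcal/mol and the cyclopropyl member's by +0.9 kcal/mol; the difference reads -2.4 kcal/mol in the gas phase and -2.2 kcal/mol in the conductor-like model of acetonitrile and so changes by 0.2 kcal/mol.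

The count for this class covers 178 pairs built from 125 reactions: a pair's difference changes by a median of 0.4 kcal/mol, against 1.0 kcal/mol for a reaction energy alone, both as sizes; in eight pairs out of ten the change is 0.8 kcal/mol or less; a lower member is named in the gas phase in 124 pairs; in the conductor-like model of acetonitrile that member stays lower in 115, gives way in none, and the call is too close in 9; that count includes this pair.

Given a further pair from this class, estimate the difference in the conductor-like model of acetonitrile by the one in the gas phase; eight times out of ten the two lie within 0.8 kcal/mol; the lower member stays the lower in 115 of 124 pairs that can be ranked; single reaction energies are shifted at least twice as much, 1.0 kcal/mol against 0.4 kcal/mol in the median; what is measured is the change of medium, not the error of the continuum model.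

In this pair the difference changes by 0.2 kcal/mol, within the rule's 0.8 kcal/mol; the cyclopropyl member stays the lower member, in the gas phase and in the conductor-like model of acetonitrile.

How often such an estimate holds was counted on some computed cases of the class; for further cases it may hold less often.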